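`C[C:6]1=[CH:4][S:2][C@H:9]1C(=O)C(F)(F)F`

The bond that has to break is S2-C9, in the reaction `C[C:6]1=[CH:4][S:2][C@H:9]1C(=O)C(F)(F)F>>C/[C:6]([CH:4]=[S:2])=[CH:9]\C(=O)C(F)(F)F`. The reactant holds a four-membered ring. Its atoms, in turn, are C6, C4, S2 and C9; C6 carries a methyl group and C9 a trifluoroacetyl group. S2-C9 breaks, so the ring opens. What has to be made are two double bonds: S2-C4 rises to a double bond and C6-C9 rises to a double bond, while C4-C6 drops to a single bond. As drawn, from left to right, this step is a four-electron ring opening of a 2H-thiete. The saddle point of this step is s-cis: the oxygen of the carbonyl group on C9 stands on the same side of its bond to C9 as the forming double bond C6-C9.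

How high is the barrier of this step, and which number does "the barrier" mean? What happens to that number when the kind of energy changes, when the method changes on the same structures, and when a continuum medium enters?

For the energies that come, the level is ωB97M-V/def2-TZVP//B3LYP-D3(BJ)/def2-SVP in the gas phase, the energies are given in electronic energy and a barrier is counted from the reactant at its lowest located minimum, unless something else is named. The calculation arrives at a barrier that comes to 31.6 kcal/mol in electronic energy above the reactant at its lowest located minimum at ωB97M-V/def2-TZVP//B3LYP-D3(BJ)/def2-SVP in the gas phase. Zero-point energy comes next, with a barrier that comes to 30.6 kcal/mol in electronic energy with zero-point energy above the reactant at its lowest located minimum at ωB97M-V/def2-TZVP//B3LYP-D3(BJ)/def2-SVP in the gas phase. The enthalpy of activation is the enthalpy of the saddle point minus that of the reactant, each being the electronic energy plus the zero-point energy, the thermal energy and the pressure-volume term. Enthalpy brings a barrier that comes to 30.5 kcal/mol in enthalpy above the reactant at its lowest located minimum at ωB97M-V/def2-TZVP//B3LYP-D3(BJ)/def2-SVP in the gas phase. Free energy in the harmonic treatment brings a barrier that comes to 30.1 kcal/mol in free energy (harmonic, 1 atm) above the reactant at its lowest located minimum at ωB97M-V/def2-TZVP//B3LYP-D3(BJ)/def2-SVP in the gas phase. Low modes handled after Grimme give a barrier that comes to 30.4 kcal/mol in free energy (low modes after Grimme, 1 atm) above the reactant at its lowest located minimum at ωB97M-V/def2-TZVP//B3LYP-D3(BJ)/def2-SVP in the gas phase. A change of standard state yields a barrier that comes to 30.4 kcal/mol in free energy (low modes after Grimme, 1 M) above the reactant at its lowest located minimum at ωB97M-V/def2-TZVP//B3LYP-D3(BJ)/def2-SVP in the gas phase.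

What does the method do on fixed structures? Here, one set of structures, the saddle point and the minima on both sides as optimised at B3LYP-D3(BJ)/def2-SVP, gives a barrier in electronic energy above the reactant at its lowest located minimum in the gas phase of 24.2 kcal/mol at B3LYP-D3(BJ)/def2-SVP, 23.2 kcal/mol at B3LYP/6-31G(d), 24.5 kcal/mol at B3LYP-D3(BJ)/def2-TZVP and 31.6 kcal/mol at ωB97M-V/def2-TZVP. Taken singly, set against B3LYP-D3(BJ)/def2-SVP, B3LYP-D3(BJ)/def2-TZVP//B3LYP-D3(BJ)/def2-SVP moves the barrier, counted from the reactant at its lowest located minimum, by 0.3 kcal/mol: the two values count as about the same; both barriers are in electronic energy in the gas phase.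

A continuum medium remains. Going from the gas phase to the SMD (solvation model based on density) continuum model of acetonitrile at B3LYP-D3(BJ)/def2-SVP, in electronic energy, moves the barrier, counted from the reactant at its lowest located minimum, by 0.1 kcal/mol: the two values count as about the same.

The step has a reaction energy of -0.6 kcal/mol in electronic energy between the minima at the two ends of the path at ωB97M-V/def2-TZVP//B3LYP-D3(BJ)/def2-SVP in the gas phase.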